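I start with the bonds in `CC(C)[C@H]1[C@H]([N+](=O)[O-])[C@H:7]2[N:4]=[N:8][C@@H:9]1[CH:1]=[N:3]2>>CC(C)[C@H]1[C@H]([N+](=O)[O-])[CH:7]=[N:3][CH:1]=[CH:9]1.[N:8]#[N:4]`: C9-N8 has to break and N4-C7 has to break. I see no new link between atoms that were apart.

As drawn, from left to right, this step is a retro-Diels-Alder loss of dinitrogen from the bridged adduct of an azine and an alkene or allene.

Now the reactant, atom by atom. C7 and C9 are the bridgeheads. Three bridges of two atoms join them. One bridge is N4 and N8, joined by a double bond, with N4 on C7 and N8 on C9. The second is N3 and C1, also joined by a double bond, with N3 on C7 and C1 on C9. The third is a pair of saturated carbons: the one on C7 carries the nitro group, the one on C9 carries the isopropyl group. Each pair of bridges makes a six-membered ring. So C7 starts with bonds to N4, N3 and the nitro-bearing carbon. C9 starts with bonds to N8, C1 and the isopropyl-bearing carbon. Each of them also carries a hydrogen.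

Next I cut. Breaking C9-N8 and N4-C7 removes the bridge of N4 and N8 as a whole. It leaves as dinitrogen, `[N:8]#[N:4]`. What stays is `CC(C)[C@@H]1[CH:9]=[CH:1][N:3]=[CH:7][C@H]1[N+](=O)[O-]`. Its ring is six-membered. That ring holds C7, N3, C1, C9 and the two saturated carbons. C7-N3 rises to a double bond. C9-C1 rises to a double bond. N3-C1 drops to a single bond. N8-N4 goes from a double to a triple bond. The nitro group and the isopropyl group stay on their carbons.

The drawing is settled, so I fix my terms. For the energies, the level is B3LYP-D3(BJ)/def2-SVP in the gas phase, the energies are given in electronic energy and a barrier is counted from the minimum at the reactant end of the path, unless something else is named. For the bonds, the bond orders are of Wiberg's kind, in the IAO basis.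

Several things are open, and I take them in turn. Where does the transition state lie? The transition state comes at 26% of the stretch of the path in which the bonds change. The two bonds to look at are C9-N8 and N4-C7: at 26% of the stretch of the path in which the bonds change, the electronic energy at B3LYP-D3(BJ)/def2-SVP in the gas phase is 7.5 kcal/mol above the minimum at the reactant end of the path, with C9-N8 at 1.83 Å (bond order 0.58), N4-C7 at 1.83 Å (0.56). The climb comes out as a barrier that comes to 7.5 kcal/mol in electronic energy above the minimum at the reactant end of the path at B3LYP-D3(BJ)/def2-SVP in the gas phase. Beside it stands a barrier that comes to 11.0 kcal/mol in electronic energy above the minimum at the reactant end of the path at ωB97M-V/def2-TZVP//B3LYP-D3(BJ)/def2-SVP in the gas phase.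

How far have the two breaking bonds come at the transition state? At the transition state the two breaking bonds stand, on average, at 39% of their change in bond order; under 40% counts as early and over 60% as late, so it is early; the per cent of the stretch measures something else, the place on the way.

Do N4-C7 and C9-N8 change together, or one after the other? Along the path N4-C7 and C9-N8 change together. I note the shape as well: the path runs in one stage.

Then, for C9-N8 and N4-C7, at 77% of the stretch of the path in which the bonds change, the electronic energy at B3LYP-D3(BJ)/def2-SVP in the gas phase is 13.7 kcal/mol below the minimum at the reactant end of the path, with C9-N8 at 2.36 Å (bond order 0.10), N4-C7 at 2.32 Å (0.10).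

The path goes on beyond the point at 77% of that stretch: the energy there is still 18.8 kcal/mol above the minimum at the product end of the path. The step has a reaction energy of -32.5 kcal/mol in electronic energy between the minima at the two ends of the path at B3LYP-D3(BJ)/def2-SVP in the gas phase.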